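`C[C:8]1(C)[CH:5]=[C:1](c2cc(F)cc(F)c2)[CH:6]=[CH:7][S:4]1`

Two methyl groups sit on C8, the saturated ring carbon bonded to S4, and a difluorophenyl group sits on C1, with C5 lying between those two carbons; the fluorine atoms stand meta to the bond from that aryl ring to C1. The step as drawn is `C[C:8]1(C)[CH:5]=[C:1](c2cc(F)cc(F)c2)[CH:6]=[CH:7][S:4]1>>C[C:8](C)=[CH:5]/[C:1](c1cc(F)cc(F)c1)=[CH:6]\[CH:7]=[S:4]`. As drawn, from left to right, this step is a six-electron ring opening of a 2H-thiopyran, in which the bond from sulfur to the saturated ring carbon breaks, to an open-chain thiocarbonyl compound with a cis middle double bond.

The reactant is a six-membered ring of one sulfur and five carbons, and it has two carbon-carbon double bonds linked through one single bond. Going round from sulfur, the ring runs S4, C7, C6, C1, C5, C8 and back to S4. Its double bonds lie between C5 and C1 and between C6 and C7. C5, C6 and C7 each bear one hydrogen, while C1 and C8 bear none, and S4 has no substituent beyond its two ring neighbours. The product is an open chain whose one ring is the difluorophenyl group. Its backbone runs from C8 through C5, C1 and C6 to C7, and S4 stands at the end of it, bonded to C7 alone. S4-C8 breaks, and no pair of atoms unbonded in the reactant becomes bonded in the product. S4-C7 rises to a double bond, giving a thiocarbonyl end with one hydrogen on C7. C8-C5 rises to a double bond, which places the two methyl groups on an alkene carbon at the other end of the chain. C1-C6 rises to a double bond, which makes the aryl-bearing C1 a double-bond partner of C6. C5-C1 drops to a single bond, and C6-C7 drops to a single bond.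

All energies are electronic energies in the gas phase; reaction energies are differences between the reactant and the product, each at its lowest located minimum; only the level of the energy changes: the geometries are those of B3LYP-D3(BJ)/def2-SVP. From B3LYP-D3(BJ)/def2-SVP to ωB97M-V/def2-TZVP this step's reaction energy goes from 13.2 kcal/mol to 18.0 kcal/mol; that is a shift of +4.8 kcal/mol. In this class, with 290 steps counted, the median shift is +5.6 kcal/mol and eight of ten fall between +3.8 kcal/mol and +7.0 kcal/mol; this step is among those counted and lies inside that span. Given a further step of the class, add 5.6 kcal/mol to its reaction energy at B3LYP-D3(BJ)/def2-SVP to estimate the one at ωB97M-V/def2-TZVP, with a margin of 1.8 kcal/mol, as far as that span reaches from the median; it is the shift's spread that the margin measures: how near either level comes to the true value is another matter. Applied to this step, the rule turns 13.2 kcal/mol into 18.8 kcal/mol (plus 5.6 kcal/mol), where ωB97M-V/def2-TZVP gives 18.0 kcal/mol; the difference, 0.8 kcal/mol, is inside the margin.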